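Take the reaction as drawn, `C[C:2]1(C)[C:4](=O)[O:1][C@@H:7]1c1ccccc1Cl>>C[C:2](C)=[CH:7]c1ccccc1Cl.O=[C:4]=[O:1]`, and start with what sits on the four labelled atoms. C2 carries two methyl groups and no hydrogen, and its other two bonds go to C4 and C7. C7 carries one hydrogen and an aryl ring, a benzene ring with a chlorine on the carbon next to the point of attachment. Its other two bonds go to C2 and O1, and it is the one stereocentre in the drawing. C4 is the carbonyl carbon: it holds its oxygen by a double bond and is also bonded to C2 and O1. O1 is the ring oxygen, with C4 on one side and C7 on the other. The starting material is a lactone with a four-membered ring, and the ester link lies inside that ring.

As drawn, from left to right, this step is a loss of carbon dioxide from a beta-lactone ([2+2] cycloreversion to an alkene).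

Now the bookkeeping, atom by atom. Two ring bonds break: C2-C4 and C7-O1. C2-C7 rises to a double bond, and this pair of carbons becomes the alkene of the organic product. O1-C4 rises to a double bond, and C4 leaves with its two oxygens as carbon dioxide. The carbonyl oxygen stays on C4 throughout. The two methyl groups stay on C2, and the hydrogen and the aryl ring stay on C7. The chlorine stays on the aryl ring, and the ring itself takes no part in the bond changes as drawn.

Counting neighbours gives a quick check on the drawing. C2 and C7 each start with four neighbours and end with three. C4 starts with three and ends with two. O1 starts with two and ends with one. The organic product is a trisubstituted alkene, with two methyl groups at C2 and the aryl ring and hydrogen at C7. The two methyl groups on C2 are identical, so this alkene has no cis and trans forms.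

Energies are electronic, at B3LYP-D3(BJ)/def2-SVP in the gas phase, counted from the minimum at the reactant end of the path; how far a bond has come means the share made of its change in Wiberg bond order between the path's two ends. 40.3 kcal/mol is the barrier, -13.3 kcal/mol the reaction energy. The saddle point has C2-C4 at 1.74 Å (bond order 0.59) and C7-O1 at 2.23 Å (bond order 0.17). There the two breaking bonds have come 58% of their way on the mean; in its class, 142 steps computed alike, the median is 59% and eight of ten lie between 57% and 60%: this step lies at the lower edge of that span, within a point of its end. These steps split at their median reaction energy, -14.7 kcal/mol: the more downhill half has its saddle points at a median of 59%, the other half at 59%: within a point of each other: in this class the two halves do not part; this step is of the less downhill half. Three classes computed alike, in the order of their median reaction energies, each with that median and with the median of how far the bonds have come at its saddle points: a Curtius rearrangement, 165 steps: -47.7 kcal/mol, 35%; this step's class, 142 steps: -14.7 kcal/mol, 59%; an electrocyclic ring opening of a cyclobutenone to a vinylketene, 632 steps: -1.5 kcal/mol, 59%. Over the steps of this step's class the bond in C2-C4's place is the further along at the saddle point in 0 of every 100, the one in C7-O1's place in 98; in 2 the two are level or no call can be made; in this step C7-O1 is the further along. Within 2 points of the median of this step's class: there lie eight of ten or more of its steps, and so much a next step of the class has to allow for. At the more reliable ωB97M-V/def2-TZVP the median reaction energy for the Curtius rearrangement would be about -56 kcal/mol in place of -47.7 kcal/mol.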